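Four bonds have to be made or broken in `[BH3-:9][NH3+:6].FC(F)(F)[C:3](c1ccoc1)=[O:8]>>[BH2:9][NH2:6].FC(F)(F)[C@H:3](c1ccoc1)[OH:8]`: H6-O8 and H9-C3 form, H6-N6 and B9-H9 break. As drawn, from left to right, this step is a transfer of two hydrogens from an amine borane to a carbonyl group. The amine borane `[BH3-:9][NH3+:6]` joins B9 to N6 by a single bond; B9 bears three hydrogens, H9 among them, and a formal negative charge, while N6 bears three hydrogens, H6 among them, and a formal positive charge. In the carbonyl compound `[O:8]=[C:3](c1ccoc1)C(F)(F)F`, C3 is double-bonded to O8 and also carries a trifluoromethyl group and a furan ring, a five-membered ring with one oxygen, attached through a ring carbon that is not bonded to that oxygen. H9 passes from B9 to C3, and H6 passes from N6 to O8. C3-O8 drops to a single bond. The products are `[BH2:9][NH2:6]`, in which B9 and N6 each bear two hydrogens and no formal charge, and the alcohol `[OH:8][C@@H:3](c1ccoc1)C(F)(F)F`, in which C3 is a stereocentre drawn with one configuration and O8 bears the former H6. Each barrier stands above the separated molecules; the barriers told here are electronic energies, all at B3LYP-D3(BJ)/def2-SVP; a solvent model enters by single points alone, on the geometries optimised in the gas phase. For this step a barrier of 5.7 kcal/mol in a conductor-like polarizable continuum model of acetonitrile stands beside one of 7.3 kcal/mol in the SMD (solvation model based on density) continuum model of acetonitrile, a shift of +1.6 kcal/mol with the change of model. Across the 292 steps counted in this class, the barrier shifts by a median of +1.4 kcal/mol, in eight of ten steps by +1.1 kcal/mol to +1.6 kcal/mol; this step is one of the counted; it lies at the upper edge of that span. Turning to a further step of this class, add 1.4 kcal/mol to its barrier in the conductor-like model of acetonitrile to estimate the one in the SMD model of acetonitrile; the margin on that is 0.3 kcal/mol, the span's greatest distance from the median; the margin tells how well the one model's barrier can stand in for the other's, nothing on either model's accuracy. With this step's own numbers the rule reads 5.7 kcal/mol plus 1.4 kcal/mol, or 7.1 kcal/mol; the calculation in the SMD model of acetonitrile gives 7.3 kcal/mol; the gap, 0.2 kcal/mol, lies inside the margin; the barrier in the conductor-like model of acetonitrile, left as it is, lies 1.6 kcal/mol from the value computed in the SMD model of acetonitrile.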